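`FC(F)(F)c1ccc([S@H+:2][SiH2-:5])cc1`

Groups on the reacting atoms, as drawn. S2 holds three things: H2, Si5 and a benzene ring that carries a trifluoromethyl group para to the sulfur. S2 also bears the formal plus charge. Si5 bears the formal minus charge and has two hydrogens of its own, and these two stay where they are on both sides of the arrow.

The whole step as drawn: `FC(F)(F)c1ccc([S@H+:2][SiH2-:5])cc1>>FC(F)(F)c1ccc([S:2][SiH3:5])cc1`.

As drawn, from left to right, this step is a shift of a hydrogen from sulfur to silicon in the Lewis adduct of a silylene with a single thiol molecule, the second half of the insertion into the S-H bond, computed in the gas phase.

Bookkeeping from the drawing: Si5-H2 forms and S2-H2 breaks. H2 changes its partner, the ring and its trifluoromethyl group carry no reacting bond, and both formal charges are gone on the product side.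

That leaves several things open, and the drawing settles none of them. How long are the two bonds to H2 at the saddle point? How far has each one come, and is one of them further along than the other? Where between the two ends does the saddle point lie? Which way do the charges on sulfur and silicon go as H2 crosses over? How high is the crossing, and where does the step end?

Lengths come in here. The reactant starts with S2-H2 at 1.36 Å at the reactant end of the path. The optimised saddle point has 1.67 Å for Si5-H2 and 1.61 Å for S2-H2 at the transition state. The new bond ends up with Si5-H2 at 1.49 Å at the product end of the path.

Now for progress along the path: by bond order is meant the Wiberg bond order in the IAO basis, by charge the IAO charge, at B3LYP-D3(BJ)/def2-SVP. Si5-H2 has covered 56% of the way to its product bond order at the transition state, and S2-H2 has covered 55% of the way to its product bond order. Si5-H2 and S2-H2 are about equally far along at the transition state. This is a central transition state, and along the path the bonds change in one stage.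

Next, the charges on the two heavy atoms. The reactant has a charge of -0.05 e on Si5 at the reactant end of the path and a charge of 0.23 e on S2. The saddle point has a charge of 0.21 e on Si5 at the transition state and a charge of 0.01 e on S2.

Now the height of the crossing. Here the level is ωB97M-V/def2-TZVP//B3LYP-D3(BJ)/def2-SVP in the gas phase, energies are told in free energy (harmonic, 1 atm) and a barrier is measured from the minimum at the reactant end of the path, save where something else is named. How much does that height depend on the method? The barrier in free energy (harmonic, 1 atm) above the minimum at the reactant end of the path in the gas phase, always with the saddle point and the minima on both sides as optimised at B3LYP-D3(BJ)/def2-SVP, comes to 8.9 kcal/mol at B3LYP-D3(BJ)/def2-SVP, 10.1 kcal/mol at B3LYP-D3(BJ)/def2-TZVP, 11.4 kcal/mol at M06-2X/6-311+G(d,p), 10.2 kcal/mol at PBE0-D3(BJ)/def2-TZVP and 13.9 kcal/mol at ωB97M-V/def2-TZVP.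

The step finishes with a reaction energy of -47.9 kcal/mol at ωB97M-V/def2-TZVP//B3LYP-D3(BJ)/def2-SVP in the gas phase, in free energy (harmonic, 1 atm), between the minima at the two ends of the path.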